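The forecaster thought the ketene end of the chain would be the place to watch. The step is `CC(C)/[CH:3]=[CH:5]/[CH:2]=[CH:4]\[CH:1]=[C:8]=O>>CC(C)[C@@H:3]1[CH:5]=[CH:2][CH:4]=[CH:1][C:8]1=O`.

The step drawn here, read from left to right, is a six-electron ring closure of a dienylketene to a cyclohexa-2,4-dienone.

What do the structures themselves settle? The ketene carbon C8 stands at one end of the open chain, and C3, carrying the isopropyl group, stands at the other. C8-C3 forms, and that is the only new bond; none breaks. The product is a six-membered ring. C1-C4 and C2-C5 rise to double bonds, while C8-C1, C4-C2 and C5-C3 drop to single bonds. The oxygen stays on C8 as the ketone oxygen of the ring.

How high should the barrier be? The forecaster reasoned that the electrophilic, sp-hybridized carbon C8 would need little rehybridization to bond. It also expected that no substituent would have to be pushed aside at that end. The forecaster argued that trading the cumulene for a ring ketone and two conjugated alkenes would release a great deal of energy. The isopropyl group on C3 should add some cost on the way to the closing conformation. Lost torsional freedom in the chain should add a free-energy penalty on top of the electronic barrier. From all this the forecaster inferred a number for the free-energy barrier.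

What should the transition state look like? The forecaster reasoned that a strongly exothermic step with a soft electrophilic terminus would reach its transition state early. At that point the forming C8-C3 bond should still be long, and the ring should be only partly developed.

The calculation now takes over, and the level is ωB97M-V/def2-TZVP//B3LYP-D3(BJ)/def2-SVP in the gas phase and the energies are given in free energy (harmonic, 1 M), unless something else is named; a barrier is counted from the minimum at the reactant end of the path. The climb over this closure comes to a barrier of 11.0 kcal/mol in free energy (harmonic, 1 M) above the minimum at the reactant end of the path at ωB97M-V/def2-TZVP//B3LYP-D3(BJ)/def2-SVP in the gas phase. The blind forecast of 15.0 kcal/mol for the barrier in free energy (harmonic, 1 M) above the minimum at the reactant end of the path at ωB97M-V/def2-TZVP//B3LYP-D3(BJ)/def2-SVP in the gas phase lies 4.0 kcal/mol over the calculated value. From end to end the step has a reaction energy of -24.5 kcal/mol in free energy (harmonic, 1 M) between the minima at the two ends of the path at ωB97M-V/def2-TZVP//B3LYP-D3(BJ)/def2-SVP in the gas phase.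

Where does the new bond stand at the top of that climb? The calculation places C8-C3 at 2.20 Å at the transition state. The forecast of 2.22 Å for C8-C3 is 0.02 Å longer than the calculated value and counts as a hit. The finished ring has C8-C3 at 1.54 Å at the product end of the path.

How far has each bond come at that point? Bond orders are Wiberg bond orders in the IAO basis and charges are IAO charges, at B3LYP-D3(BJ)/def2-SVP. C8-C3 stands at 28% of its change in bond order at the transition state, with a C8-C3 bond order of 0.29. Three of the other bonds show a C8-C1 bond order of 1.45, a C4-C2 bond order of 1.55 and a C5-C3 bond order of 1.55. The remaining two show a C1-C4 bond order of 1.29 and a C2-C5 bond order of 1.28. Along the path the bonds change in one stage.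

The blind forecast that the transition state would be early holds: this is an early transition state.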